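`C/[CH:6]=[N:1]/[NH:8][CH2:5][C:2]#N`

Two bonds carry this rearrangement: C6-C2 forms and C5-C2 breaks. In the reactant `C/[CH:6]=[N:1]/[NH:8][CH2:5][C:2]#N` the cyano carbon C2 is attached to the methylene carbon C5, which is bonded to N8; N8 bears a hydrogen and is bonded to N1, and N1 is doubly bonded to C6, the carbon that carries the methyl group. In the product `C[C@H:6]([C:2]#N)/[N:1]=[NH+:8]\[CH2-:5]` the cyano group stands on C6. The drawn product places a negative formal charge on C5 and a positive one on N8, with a double bond between N1 and N8, and C6 has become a stereocentre bearing hydrogen, methyl, the cyano group and N1. The whole change, with the reacting atoms labelled, is `C/[CH:6]=[N:1]/[NH:8][CH2:5][C:2]#N>>C[C@H:6]([C:2]#N)/[N:1]=[NH+:8]\[CH2-:5]`.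

The drawings fix the two ends and leave the course between them open. Does the cyano carbon let go of C5 while it attaches itself to C6, or is one of the two events further along than the other? Where on the path does the transition state lie? How high is the barrier? And how does the energy stand near the product end, where the drawn structure separates formal charges?

Two conventions are needed for what comes next. For the bonds, the bond orders are of Wiberg's kind, in the IAO basis. For the energies, unless something else is named, an energy here is an electronic energy at B3LYP-D3(BJ)/def2-SVP in the gas phase, and a barrier is counted from the minimum at the reactant end of the path.

The place to look is the cyano carbon at a moment when it is in contact with both of its partners, and the two distances from C2 are the quantities of interest there. In the calculation, 49% into the stretch of the path in which the bonds change, the electronic energy at B3LYP-D3(BJ)/def2-SVP in the gas phase stands at 38.1 kcal/mol above the minimum at the reactant end of the path; C6-C2 is 1.68 Å long (bond order 0.69), C5-C2 is 1.71 Å long (0.72). On the question of sequence, along the path C5-C2 lags behind C6-C2. As for the location of the saddle point, the transition state comes at 64% of the stretch of the path in which the bonds change.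

The height of that saddle point is the next question. The path's own level yields a barrier in electronic energy above the minimum at the reactant end of the path at B3LYP-D3(BJ)/def2-SVP in the gas phase that comes to 40.4 kcal/mol. A single-point evaluation on the same geometries returns a barrier in electronic energy above the minimum at the reactant end of the path at ωB97M-V/def2-TZVP//B3LYP-D3(BJ)/def2-SVP in the gas phase that comes to 44.6 kcal/mol.

What remains is the product end of the stretch. The things to inspect there are the separation between C2 and the methylene carbon it has left, the length of its bond to C6, and the energy that goes with that arrangement. Close to the end of the bond changes, 98% into the stretch of the path in which the bonds change, the electronic energy at B3LYP-D3(BJ)/def2-SVP in the gas phase stands at 30.7 kcal/mol above the minimum at the reactant end of the path; C6-C2 is 1.52 Å long (bond order 0.96), C5-C2 is 2.38 Å long (0.10).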